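Four bonds are at stake in `C[CH2:1][OH:8].Brc1ccc(C[CH:5]=[O:7])cc1>>C[CH:1]=[O:8].Brc1ccc(C[CH2:5][OH:7])cc1`: H1-C5 and H8-O7 form, H1-C1 and O8-H8 break. Read the structures with me. On the left, C1 carries a methyl group, the hydrogen H1 and the oxygen O8, and O8 carries H8. C5 is the carbonyl carbon of the second molecule, joined through one methylene group to a benzene ring with a bromine on the opposite side. On the right, C1-O8 has risen to a double bond and C5-O7 has dropped to a single bond. As drawn, from left to right, this step is an uncatalysed transfer of two hydrogens from an alcohol to a carbonyl group.

What do you want to know? How high is the barrier? From where do you count it? How does the number respond when you change the method or the medium? Fix the convention first: unless something else is named, barriers are counted from the separated molecules and given in electronic energy, in the gas phase, at ωB97M-V/def2-TZVP//B3LYP-D3(BJ)/def2-SVP. The calculation gives the step a barrier of 26.6 kcal/mol at ωB97M-V/def2-TZVP//B3LYP-D3(BJ)/def2-SVP in the gas phase, in electronic energy, above the separated molecules.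

Now let the partners meet. The same saddle point gets a second number. The step then carries a barrier of 34.8 kcal/mol at ωB97M-V/def2-TZVP//B3LYP-D3(BJ)/def2-SVP in the gas phase, in electronic energy, above the complex of the two partners. Keep both numbers in your notes. How far apart do the two zeros lie? Counted from the complex of the two partners the barrier in electronic energy at B3LYP-D3(BJ)/def2-SVP in the gas phase is 12.8 kcal/mol higher than counted from the separated molecules. The depth of the complex is no sharp number here: in a double-zeta basis close partners borrow each other's basis functions, and that lowers both the complex and the transition state by a few kcal/mol against the separated molecules.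

Next, keep the structures and change the method, one step at a time. What do you get? Level after level on the same structures (the saddle point and the minima on both sides, from B3LYP-D3(BJ)/def2-SVP), the barrier in electronic energy above the separated molecules in the gas phase reads 18.2 kcal/mol at B3LYP-D3(BJ)/def2-SVP, 24.5 kcal/mol at M06-2X/6-31G(d), 15.7 kcal/mol at PBE0-D3(BJ)/def2-SVP, 19.3 kcal/mol at PBE0-D3(BJ)/def2-TZVP and 26.6 kcal/mol at ωB97M-V/def2-TZVP. Now take the alternatives one by one against the level of the geometries. Going from B3LYP-D3(BJ)/def2-SVP to M06-2X/6-31G(d)//B3LYP-D3(BJ)/def2-SVP, in electronic energy in the gas phase, raises the barrier, counted from the separated molecules, by 6.3 kcal/mol. Next, going from B3LYP-D3(BJ)/def2-SVP to PBE0-D3(BJ)/def2-SVP//B3LYP-D3(BJ)/def2-SVP, in electronic energy in the gas phase, lowers the barrier, counted from the separated molecules, by 2.5 kcal/mol. Then, going from B3LYP-D3(BJ)/def2-SVP to PBE0-D3(BJ)/def2-TZVP//B3LYP-D3(BJ)/def2-SVP, in electronic energy in the gas phase, raises the barrier, counted from the separated molecules, by 1.1 kcal/mol.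

What about the medium? You have four continuum treatments to go through, two for each of two solvents. Going from the gas phase to a conductor-like polarizable continuum model of acetonitrile at B3LYP-D3(BJ)/def2-SVP, in electronic energy, raises the barrier, counted from the separated molecules, by 1.9 kcal/mol; going from the gas phase to the SMD (solvation model based on density) continuum model of acetonitrile at B3LYP-D3(BJ)/def2-SVP, in electronic energy, raises the barrier, counted from the separated molecules, by 1.1 kcal/mol. Turn to the other solvent. Going from the gas phase to a conductor-like polarizable continuum model of toluene at B3LYP-D3(BJ)/def2-SVP, in electronic energy, raises the barrier, counted from the separated molecules, by 1.1 kcal/mol; going from the gas phase to the SMD (solvation model based on density) continuum model of toluene at B3LYP-D3(BJ)/def2-SVP, in electronic energy, moves the barrier, counted from the separated molecules, by 0.8 kcal/mol: the two values count as about the same.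

Where does the step lead? The path has a 0.0 kcal/mol reaction energy at B3LYP-D3(BJ)/def2-SVP in the gas phase, in electronic energy, between the minima at the two ends of the path. The step shows a -0.7 kcal/mol reaction energy at ωB97M-V/def2-TZVP//B3LYP-D3(BJ)/def2-SVP in the gas phase, in electronic energy, between the minima at the two ends of the path.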